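The forecaster could see the structures, the bonds that change and what was asked; it could see no number from the calculation. What lay in front of it was this reaction: `C[N:8]=[N+:9]=[N-:5].CC(=O)N[C:4](C)=[CH2:1]>>CC(=O)N[C@@:4]1(C)[N:8](C)[N:9]=[N:5][CH2:1]1`. As drawn, from left to right, this step is a 1,3-dipolar cycloaddition of an azide to an alkene. Partner A is `C[N:8]=[N+:9]=[N-:5]`, which bears N5, N8 and N9, and partner B is `[CH2:1]=[C:4](C)NC(C)=O`, which bears C1 and C4.

What does the drawing itself settle? Two bonds form, N8-C4 and N5-C1, and they close a ring of five atoms: C4, N8, N9, N5 and C1. C4-C1 drops to a single bond, and N8-N9 drops to a single bond as well. N8 carries a methyl group. C4 carries a methyl group and the amide nitrogen, while C1 is a bare methylene end.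

What would somebody make of these structures without any numbers? The forecaster reasoned that the amide nitrogen would donate into the double bond. It expected C1 to be the nucleophilic end of the alkene and N5 the electrophilic end of the azide. That pairing should be the electronically matched one. The forecaster pictured a concerted but asynchronous transition state.

How high should the climb be? The forecaster argued that the azide would have to bend and give up part of its stabilisation. It expected the substituents on C4 to add to the cost of forming N8-C4. The match between the two partners should take back part of that cost. The forecaster thought the complex of the partners would add some binding to the climb. From these items the forecaster inferred a value for the barrier.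

What should the saddle point look like? The forecaster expected N5-C1 to be the shorter forming bond and N8-C4 to be clearly longer. It concluded that the transition state would be central, because both forming bonds should still be long and the azide only partly bent.

Now the calculation, and the geometry comes first. The optimised saddle point has an N8-C4 distance of 2.21 Å at the transition state. The forecast of 2.38 Å for N8-C4 came out 0.17 Å too long. At the other end of partner A stands an N5-C1 distance of 2.07 Å. The forecast of 2.05 Å for N5-C1 came out 0.02 Å too short, which counts as a hit. For scale, the finished ring has an N8-C4 distance of 1.48 Å at the product end of the path and an N5-C1 distance of 1.48 Å.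

How high is the climb? Here the level is M06-2X/def2-TZVP//B3LYP-D3(BJ)/def2-SVP in the gas phase, energies are told in electronic energy and a barrier is measured from the complex of the two partners, save where something else is named. The path has a single stage. That path carries a reaction energy of -21.0 kcal/mol at M06-2X/def2-TZVP//B3LYP-D3(BJ)/def2-SVP in the gas phase, in electronic energy, between the minima at the two ends of the path. What of a surrounding medium? At B3LYP-D3(BJ)/def2-SVP, in electronic energy, the SMD (solvation model based on density) continuum model of acetonitrile in place of the gas phase lowers the barrier, counted from the complex of the two partners, by 1.3 kcal/mol. At B3LYP-D3(BJ)/def2-SVP, in electronic energy, the SMD (solvation model based on density) continuum model of toluene in place of the gas phase moves the barrier, counted from the complex of the two partners, by 1.0 kcal/mol: the two values count as about the same. Across the methods tried, the barrier in electronic energy above the complex of the two partners in the gas phase, always with the saddle point and the minima on both sides as optimised at B3LYP-D3(BJ)/def2-SVP, comes to 21.8 kcal/mol at B3LYP-D3(BJ)/def2-SVP, 20.5 kcal/mol at B3LYP-D3(BJ)/6-31G(d), 23.9 kcal/mol at B3LYP-D3(BJ)/def2-TZVP, 25.0 kcal/mol at ωB97X-D/def2-SVP and 28.5 kcal/mol at M06-2X/def2-TZVP. The blind forecast of 24.5 kcal/mol for the barrier in electronic energy above the complex of the two partners at M06-2X/def2-TZVP//B3LYP-D3(BJ)/def2-SVP in the gas phase came out 4.0 kcal/mol too low.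

Which way does charge run between the partners? The frontier levels that face each other are the HOMO of partner B at -6.1 eV at B3LYP-D3(BJ)/def2-SVP and the LUMO of partner A at -0.8 eV at B3LYP-D3(BJ)/def2-SVP. The gap from the HOMO of partner B to the LUMO of partner A at B3LYP-D3(BJ)/def2-SVP, 5.3 eV, is smaller than the gap from the HOMO of partner A to the LUMO of partner B at B3LYP-D3(BJ)/def2-SVP, 6.9 eV. The charges are IAO charges and the bond orders are of Wiberg's kind, in the IAO basis, at B3LYP-D3(BJ)/def2-SVP. Partner B has given up 0.10 e of charge at the transition state, and partner A has taken up 0.10 e of charge at the transition state. At the methylene end the path opens with -0.37 e on C1 at the reactant end of the path and reaches -0.32 e on C1 at the transition state. The terminal nitrogen of partner A opens with -0.23 e on N5 at the reactant end of the path and reaches -0.19 e on N5 at the transition state.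

How far have the bonds come at the saddle point? The new bonds show N8-C4 with a bond order of 0.28 and N5-C1 with a bond order of 0.42. Among the bonds present in the partners, the same structure has N8-N9 with a bond order of 1.44, C4-C1 with a bond order of 1.46 and N9-N5 with a bond order of 2.03. N8-C4 has made 30% of its change in bond order, and N5-C1 has made 42% of its change in bond order. The two forming bonds have made 36% of their change in bond order on average. The calculation assigns the pair a synchronicity of 0.84 at the transition state. The blind forecast that the transition state would be central does not hold: the transition state is early.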